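`[CH:6]#[N+:3][NH-:9].C[C:5](C1CC1)=[CH2:8]`

The drawn structures show a three-atom chain, C6, N3 and N9, meeting a carbon-carbon double bond, and partner A is `[CH:6]#[N+:3][NH-:9]`, which bears N3, C6 and N9, and partner B is `[CH2:8]=[C:5](C)C1CC1`, which bears C5 and C8. C6 carries one hydrogen and is drawn with a triple bond to N3, which bears the formal positive charge. N9 carries one hydrogen and the formal negative charge. On the other molecule C8 is a methylene end, whereas C5 bears a methyl group and a cyclopropyl group. The new bonds are C6-C8 and N9-C5. In the product, the dihydropyrazole `C[C@:5]1(C2CC2)[CH2:8][CH:6]=[N:3][NH:9]1`, C5 has four non-hydrogen neighbours, and the ring holds five atoms.

From the structures alone a forecaster expected the carbon end of the chain to be the nucleophilic terminus. The forecaster reasoned that the methyl and cyclopropyl groups push electron density toward the methylene carbon and let the substituted carbon carry any positive charge that might develop. It reasoned that the two substituents should hold back the bond to nitrogen, so the carbon-carbon contact was expected to be the shorter and the more advanced of the two. The forecaster thought that a dipole of this kind would need only a small distortion, and it expected the barrier to be low.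

How close are the two pairs of atoms at the saddle point? The optimised structure has C6-C8 at 2.27 Å and N9-C5 at 2.52 Å at the transition state, within a ring of five reacting atoms. For the carbon-carbon contact, the forecast of 2.18 Å for C6-C8 came out 0.09 Å too short, which counts as a hit. The forecast of 2.55 Å for N9-C5 came out 0.03 Å too long, which counts as a hit.

How far have the bonds come? Here charges are IAO charges and bond orders are Wiberg bond orders in the IAO basis, at B3LYP-D3(BJ)/def2-SVP. In these terms C6-C8 stands at 27% of its change in bond order at the transition state, and N9-C5 stands at 18% of its change in bond order. On the question of which bond has come further, the blind forecast that C6-C8 would be further along than N9-C5 at the transition state has the numbers leaning in its favour: they put C6-C8 ahead, though not by enough on every measure for a firm call. Between reactants and product, the saddle point is early, and the path has a single stage.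

What does bending each molecule cost? For all energies, barriers are counted from the separated molecules; unless something else is named they are given in electronic energy, in the gas phase, at ωB97M-V/def2-TZVP//B3LYP-D3(BJ)/def2-SVP. The decomposition states that the 11.2 kcal/mol of electronic energy to distort partner A, the 4.3 kcal/mol of electronic energy to distort partner B and the electronic interaction energy of -10.6 kcal/mol between them add up to the barrier of 4.9 kcal/mol in electronic energy above the separated molecules at B3LYP-D3(BJ)/def2-SVP in the gas phase.

There remains the height of the step. The calculation arrives at a barrier in electronic energy above the separated molecules at ωB97M-V/def2-TZVP//B3LYP-D3(BJ)/def2-SVP in the gas phase that comes to 8.7 kcal/mol. Regarding this height, the blind forecast of 9.5 kcal/mol for the barrier in electronic energy above the separated molecules at ωB97M-V/def2-TZVP//B3LYP-D3(BJ)/def2-SVP in the gas phase came out 0.8 kcal/mol too high, which counts as a hit. The step ends with a reaction energy of -69.4 kcal/mol in electronic energy between the separate, relaxed molecules of the two sides at ωB97M-V/def2-TZVP//B3LYP-D3(BJ)/def2-SVP in the gas phase.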